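The reactant side holds one molecule: an imidate carbon that bears an imine nitrogen-hydrogen group and a methoxy group, joined through a methyl-bearing carbon to a ketenimine end, a cumulated carbon with a terminal nitrogen-hydrogen group. The labelled reaction is `[H]/[N:5]=[C:1](/[O:4]C)[C:9](C)=[C:6]=[NH:3]>>[H]/[N:3]=[C:6](\[O:4]C)[C:9](C)=[C:1]=[NH:5]`. The methoxy oxygen changes its carbon: O4-C6 forms and C1-O4 breaks, and the product is again an imidate beside a ketenimine.

Reactant end of the path, transition state, product end: in that order, the labelled atoms' IAO charges, at B3LYP-D3(BJ)/def2-SVP, in e: C6 0.23, 0.32, 0.34; C9 -0.16, -0.22, -0.14; C1 0.35, 0.32, 0.23; O4 -0.34, -0.26, -0.34; N5 -0.52, -0.49, -0.36; N3 -0.35, -0.48, -0.51. N3 is the terminal nitrogen of the ketenimine end in the reactant and the imine nitrogen of the new imidate group in the product; in the calculation, among the labelled atoms N3 has become more negative by 0.13 e on the way to the transition state, more than any other. N3 is bonded to C6 and sits next to the O4-C6 bond. Signs left aside, there is more charge on the labelled atoms at the transition state than at the reactant end of the path or at the product end.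

Again reactant end, transition state, product end of the path: the Wiberg orders (IAO basis, at B3LYP-D3(BJ)/def2-SVP) of the bonds that change: O4-C6 0.01, 0.70, 1.03; C1-O4 1.05, 0.53, 0.01; C9-C6 1.66, 1.22, 1.03; N3-C6 2.13, 1.87, 1.79; C1-C9 1.03, 1.30, 1.66; C1-N5 1.78, 1.90, 2.13. O4, the methoxy oxygen, is the shared end of both bonds of the migration, with C6 the cumulated carbon and C1 the imidate carbon of the reactant, and both carbons are attached to the methyl-bearing C9. At the transition state O4, C6, C9 and C1 make up a four-membered ring. For these two bonds to oxygen, of the bonds that form or break, O4-C6, which forms, has come furthest at the transition state, 67% of its change in bond order, and C1-O4, which breaks, least, 50%. The synchronicity at the transition state is 0.85: it is counted only over the bonds that form or break (O4-C6 and C1-O4), not over those that only change their order, and 1 would mean that all of them have gone through the same share of their change in bond order. For the passage of the methoxy group from the imidate carbon to the ketenimine carbon the computed path has a 40.1 kcal/mol barrier in electronic energy above the minimum at the reactant end of the path at ωB97M-V/def2-TZVP//B3LYP-D3(BJ)/def2-SVP in the gas phase.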